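What can be read off the drawings before any number is asked for? The first partner, `C[NH:3][CH:7](C)[NH2:8]`, has a carbon C7 that bears a methyl group, a hydrogen and two nitrogens: the amino nitrogen N8 and the methylamino nitrogen N3, which carries H3 and its own methyl group. The second partner, `[H]/[N:1]=[N:6]\N`, has a double bond between N1, which bears one hydrogen, and N6, which bears an amino group. The products are `C/[CH:7]=[N:3]/C` and `N[N:6]([NH2:1])[NH2:8]`. The bookkeeping is then plain: N1-H3 forms, N6-N8 forms, N3-H3 breaks and C7-N8 breaks. The reacting atoms N1, H3, N3, C7, N8 and N6 make up a ring of six at the transition state.

What would one expect from that alone? The forecaster reasoned that the lone pair on N3 pushes toward C7 and so loosens the link from C7 to N8. It thought that H3 would be ready to leave N3 only once N3 had taken on iminium-like character. So it expected C7-N8 to change before N3-H3, and it expected the path to run in two stages, heavy atoms and then hydrogen. The forecaster judged the reaction to be uphill, and it therefore expected a late transition state. It also expected a cyclic arrangement that costs much energy, and it guessed a barrier to suit.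

Before any of this can be tested, two conventions have to be known. On the energies: energies are given in electronic energy at B3LYP-D3(BJ)/def2-SVP in the gas phase, unless something else is named, and a barrier is counted from the complex of the two partners. On the bonds: by bond order is meant the Wiberg bond order in the IAO basis.

Where do the four bonds stand on the reactant side of the path, and what has been paid by then? In the calculation, 24% into the stretch of the path in which the bonds change, the electronic energy at B3LYP-D3(BJ)/def2-SVP in the gas phase stands at 47.8 kcal/mol above the complex of the two partners; N1-H3 is 1.84 Å long (bond order 0.09), N6-N8 is 1.87 Å long (0.35), N3-H3 is 1.03 Å long (0.81), C7-N8 is 1.52 Å long (0.92). The pair to watch there is the new nitrogen-nitrogen contact set against the two bonds to H3.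

What needs to be known next is where the top lies. Following the computed path, the transition state comes at 56% of the stretch of the path in which the bonds change. The height at that place comes out as a barrier of 69.0 kcal/mol in electronic energy above the complex of the two partners at B3LYP-D3(BJ)/def2-SVP in the gas phase. A second functional on the same geometry yields a barrier of 70.6 kcal/mol in electronic energy above the complex of the two partners at ωB97M-V/def2-TZVP//B3LYP-D3(BJ)/def2-SVP in the gas phase. On the height, then: the blind forecast of 40.0 kcal/mol for the barrier in electronic energy above the complex of the two partners at B3LYP-D3(BJ)/def2-SVP in the gas phase came out 29.0 kcal/mol too low. As to where the top sits among the bond changes, the blind forecast that the transition state would be late does not hold: judged by how far the bond changes have come, the transition state is central.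

Beyond the top, the question is where H3 sits and what remains between C7 and N8. On the product side, 75% into the stretch of the path in which the bonds change, the electronic energy at B3LYP-D3(BJ)/def2-SVP in the gas phase stands at 54.6 kcal/mol above the complex of the two partners; N1-H3 is 1.04 Å long (bond order 0.77), N6-N8 is 1.43 Å long (0.98), N3-H3 is 1.70 Å long (0.14), C7-N8 is 1.95 Å long (0.31).

Which sequence does the calculation allow one to name? For the nitrogen-nitrogen bond and the carbon-nitrogen bond, along the path N6-N8 changes before C7-N8. For the hydrogen, along the path N3-H3 lags behind N6-N8, and along the path N3-H3 and N1-H3 change together. The blind forecast that C7-N8 would change before N3-H3 along the path has the numbers leaning against it: on the product side they put N3-H3 ahead, though not by enough on every measure for a firm call. That leaves the count of stages: the forecast that the path would run in two stages does not hold: along the path the bonds change in one stage.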